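Look at `O=[C:6]1[O:3][CH2:4][CH:7]=[CH:2][C@@H:8]1c1ccncc1` and read off what sits where. You have a six-membered ring. C6 carries the carbonyl oxygen and is bonded to the ring oxygen O3. O3 in turn is bonded to the methylene carbon C4. On its other side C6 is bonded to C8, and C8 bears one hydrogen and the pyridyl group, attached through the ring carbon opposite the pyridine nitrogen. Between C8 and C4 stand C2 and C7, joined by the one double bond of the ring.

What has to happen to these atoms? Two bonds break, C8-C6 and C4-O3. O3-C6 rises to a double bond, and C6 leaves with both its oxygens as carbon dioxide. The four carbons that stay behind are C8, C2, C7 and C4. C8-C2 and C7-C4 each rise to a double bond, and C2-C7 drops to a single bond. The pyridine ring takes no part in any of this. It ends up on C8, at one end of a diene, and C4 becomes the methylene end.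

Where is the fork, then? The same bonds change on both paths, and the paths go by the geometry of the C8-C2 double bond. The E-alkene path runs `O=[C:6]1[O:3][CH2:4][CH:7]=[CH:2][C@@H:8]1c1ccncc1>>O=[C:6]=[O:3].c1cc(/[CH:8]=[CH:2]/[CH:7]=[CH2:4])ccn1`. The Z-alkene path runs `O=[C:6]1[O:3][CH2:4][CH:7]=[CH:2][C@H:8]1c1ccncc1>>O=[C:6]=[O:3].c1cc(/[CH:8]=[CH:2]\[CH:7]=[CH2:4])ccn1`, with the opposite configuration drawn at C8. The two drawn reactants are mirror images, and either enantiomer can take either path.

What would you expect from the structures alone? The forecaster reasoned that the pyridyl group on C8 would point either away from C4 or toward the hydrogens on C4. It reasoned that the first position would lead to the E-alkene and the second to the Z-alkene. The forecaster argued that a ring pointing inward would be pushed against those hydrogens as C8 flattened. It thought that a ring pointing outward would sit in open space. The forecaster expected that the E-alkene path would have the lower barrier by an amount typical of an aryl group forced inward.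

Now to the energies: barriers are counted from the reactant at its lowest located minimum; unless something else is named they are given in electronic energy, in the gas phase, at ωB97M-V/def2-TZVP//B3LYP-D3(BJ)/def2-SVP. The blind forecast that the E-alkene path would have the lower barrier holds: the barrier in electronic energy above the reactant at its lowest located minimum at ωB97M-V/def2-TZVP//B3LYP-D3(BJ)/def2-SVP in the gas phase on the E-alkene path, 43.4 kcal/mol, is lower than that on the Z-alkene path, 47.4 kcal/mol. As for the size of the separation, the blind forecast of 3.5 kcal/mol for the gap by which the E-alkene path would lie below the other, both barriers taken in electronic energy above the reactant at its lowest located minimum at ωB97M-V/def2-TZVP//B3LYP-D3(BJ)/def2-SVP in the gas phase, came out 0.5 kcal/mol too small, which counts as a hit.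

In the calculation, the barrier in electronic energy above the reactant at its lowest located minimum at ωB97M-V/def2-TZVP//B3LYP-D3(BJ)/def2-SVP in the gas phase of the Z-alkene path lies 4.0 kcal/mol above that of the E-alkene path. The E-alkene path is favoured over the Z-alkene path, of the paths computed. Check the pair once more: the barrier in electronic energy above the reactant at its lowest located minimum at B3LYP-D3(BJ)/def2-SVP in the gas phase on the E-alkene path, 37.8 kcal/mol, is lower than that on the Z-alkene path, 41.1 kcal/mol. Now look past the saddle point, at the separated products: the reaction energy in electronic energy between the separate, relaxed molecules of the two sides at ωB97M-V/def2-TZVP//B3LYP-D3(BJ)/def2-SVP in the gas phase on the E-alkene path, -3.5 kcal/mol, is lower than that on the Z-alkene path, -1.2 kcal/mol.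

What do the two transition states look like, and how far have the two breaking bonds come? By bond order is meant the Wiberg bond order in the IAO basis, at B3LYP-D3(BJ)/def2-SVP. The E-alkene path comes to lengths of 1.88 Å for C8-C6 and 2.06 Å for C4-O3 at the E-alkene transition state, and at the E-alkene transition state, C8-C6 is less advanced than C4-O3. On the Z-alkene path you find lengths of 1.85 Å for C8-C6 and 2.12 Å for C4-O3 at the Z-alkene transition state, and C4-O3 is further along than C8-C6 at the Z-alkene transition state. And the position along the path? The transition state is central in both paths. The two paths are about the same in the C8-C6 distance, the share of its change in bond order that C8-C6 has made and the share of its change in bond order that C4-O3 has made, all at the transition state.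

Where do the two part, then? C4-O3 at the Z-alkene transition state, 2.12 Å, is longer than that bond at the E-alkene transition state, 2.06 Å. Does the C4-O3 distance at the transition state go along with the barrier here? In this pair the lower barrier in electronic energy above the reactant at its lowest located minimum at ωB97M-V/def2-TZVP//B3LYP-D3(BJ)/def2-SVP in the gas phase goes with the shorter C4-O3 distance at the transition state.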